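At the reactant end of the path, before any bond has started to change, the two partners are still intact molecules, and the step that starts from them is drawn as `[CH:3]#[N+:9][CH2-:7].C1COC(C[C:1]#[CH:2])O1>>C1COC(C[C:1]2=[CH:2][CH2:7][N:9]=[CH:3]2)O1`. As drawn, from left to right, this step is a 1,3-dipolar cycloaddition of a nitrile ylide to an alkyne.

One partner, `[CH:3]#[N+:9][CH2-:7]`, is a chain of three heavy atoms: C3, N9 and C7. C3 carries one hydrogen and is triply bonded to N9. N9 carries the formal positive charge and has no substituent beyond these two carbons. C7 is a methylene end with two hydrogens and the formal negative charge. The other partner, `[CH:2]#[C:1]CC1OCCO1`, is a terminal alkyne. C2 is its terminal carbon and carries one hydrogen. C1, the internal alkyne carbon, carries a methylene linker, and the linker joins it to the acetal carbon of a dioxolane ring. That acetal carbon bears both ring oxygen atoms and one hydrogen. Among the atoms that take up new bonds, C3, C7 and C2 bear hydrogen alone, and C1 bears the side chain.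

Two bonds form in this step: C3-C1 and C7-C2. The carbon end of the chain that carries one hydrogen thus goes to the substituted alkyne carbon, and the methylene end goes to the terminal alkyne carbon. No bond is drawn as breaking. C1-C2 is drawn triple in the alkyne and double in the product. The carbon-nitrogen triple bond of the chain is drawn double in the product, and the formal charges of the chain are gone from the drawing.

The product, `[CH:3]1=[N:9][CH2:7][CH:2]=[C:1]1CC1OCCO1`, has a new ring of five atoms, closed through both new bonds. Going round this ring from C1, one meets C2, C7, N9 and C3, and then C1 again. C2 and C3 each keep their one hydrogen, and C7 keeps its two hydrogens as a methylene group between C2 and N9. The side chain stands on C1, the ring atom between C2 and C3. The linker and the dioxolane ring are drawn alike on both sides of the arrow.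

A bond's progress is the share made of its change in Wiberg bond order from end to end of the path; the energies, electronic, in the gas phase, at B3LYP-D3(BJ)/def2-SVP, count from the complex of the two partners. 12.1 kcal/mol is the barrier, -88.2 kcal/mol the reaction energy. The saddle point has C3-C1 at 2.46 Å (bond order 0.21) and C7-C2 at 2.44 Å (bond order 0.22). There the two forming bonds have come 20% of their way on the mean; in its class, 207 steps computed alike, the median is 19% and eight of ten lie between 16% and 20%: this step lies at the upper edge of that span, within a point of its end. Up to a reaction energy of -86.8 kcal/mol, their median, these steps make up the more downhill half, with saddle points at a median of 18%; the other half at 19%: within a point of each other: in this class the two halves do not part; this step is of the more downhill half. Three classes computed alike, in the order of their median reaction energies, each with that median and with the median of how far the bonds have come at its saddle points: this step's own class, 207 steps: -86.8 kcal/mol, 19%; 32 steps of the kind a 1,3-dipolar cycloaddition of a nitrone to a thiocarbonyl group: -15.2 kcal/mol, 34%; 38 steps of the kind a [2,3] rearrangement of an allyl sulfinate to an allyl sulfone: +3.2 kcal/mol, 46%. Eight of ten or more of the steps of this step's class keep within 3 points of its median; allow for as much on a next step of the class. At the more reliable ωB97M-V/def2-TZVP the median reaction energy for the [2,3] rearrangement of an allyl sulfinate to an allyl sulfone would be about -11 kcal/mol in place of +3.2 kcal/mol, so over half of the steps counted for it are downhill, not uphill.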